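Which bonds have to be made and which broken as you read across `C/[N:5]=[C:7](\C)[CH-:8][N+:9]#[C:3]c1ccccc1>>C[n:5]1[c:7](C)[cH:8][n:9][c:3]1-c1ccccc1`? As drawn, from left to right, this step is a ring closure of a C-imidoyl nitrile ylide to an imidazole. What stands on the left? An open chain with a phenyl group at one end and a methyl group at the other, and a pair of formal charges inside it: plus on N9, minus on C8. What stands on the right? A neutral molecule, with a five-membered ring that carries the phenyl group and two methyl groups. The new bond is C3-N5, and it joins the two ends of the chain. Which bond is gone? Count the connections and you find that none disappears completely; what changes elsewhere is the bond multiplicity. Write the product with alternating single and double bonds, and you can follow each change. C7-N5, a double bond on the left, drops to a single bond. C8-C7, a single bond on the left, rises to a double bond. C3-N9 is drawn triple on the left and double on the right. Now look at the two atoms of the new bond. C3 bears the phenyl group, and N5 bears a methyl group. Each of these two atoms has two neighbours on the left and three on the right.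

Geometries, harmonic frequencies and energies are all computed at B3LYP-D3(BJ)/def2-SVP in the gas phase; each reaction energy is the difference between the reactant and the product, each at its lowest located minimum: what the product side has, less what the reactant side has; throughout this class one molecule becomes another; 298.15 K, every species an ideal gas at 1 atm. In electronic energy the reaction energy is -60.4 kcal/mol, in free energy -54.6 kcal/mol: this step's correction comes to +5.8 kcal/mol. Zero-point energy and thermal enthalpy give +2.1 kcal/mol of the correction, the entropy term +3.7 kcal/mol. Taking every class together, over 14,077 computed steps in which one molecule becomes another, none larger than 26 non-hydrogen atoms, the corrections have their median at 0.0 kcal/mol; -1.7 kcal/mol to +2.8 kcal/mol holds four in five; for a step whose class is not counted, that gives: the electronic reaction energy as it stands, margin 2.8 kcal/mol. In this one class 43 steps are counted: median correction +4.9 kcal/mol, four fifths of them between +4.0 kcal/mol and +5.7 kcal/mol; the step told here stands over that range. The class's rule gives a further step's reaction energy in free energy as its electronic reaction energy plus 4.9 kcal/mol, give or take 0.9 kcal/mol, that range's farthest reach from its median; both margins are on the correction between the two kinds of energy, neither on the level's own error. Worked on this step, the rule by the count of molecules keeps -60.4 kcal/mol; computed: -54.6 kcal/mol; 5.8 kcal/mol apart, outside the count's margin of 2.8 kcal/mol. Worked with the class's median, -60.4 kcal/mol plus 4.9 kcal/mol comes to -55.5 kcal/mol, 0.9 kcal/mol from the computed -54.6 kcal/mol, inside the class's margin of 0.9 kcal/mol; of the two the class's rule lands nearer; a step beyond the end of the class's range that lies nearer the median can still lie inside the class's margin, which is that range's longer side.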